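`CC[CH:4]=[N+:5]=[N-:3].CCO[C:9]#[CH:8]>>CCO[C:9]1=[CH:8][N:3]=[N:5][C@H:4]1CC`

`CC[CH:4]=[N+:5]=[N-:3].CC(C)[C:9]#[CH:8]>>CC[C@H:4]1[N:5]=[N:3][CH:8]=[C:9]1C(C)C`

The two reactions shown share their class: either one, taken from left to right as drawn, is a 1,3-dipolar cycloaddition of a diazo compound to an alkyne.

The ethoxy member and the isopropyl member have the same diazo compound on the left-hand side: a chain of C4, N5 and N3, with an ethyl group on C4, a positive formal charge on N5 and a negative one on N3. Each member pairs it with a terminal alkyne, C9 triple-bonded to C8, where C8 carries a hydrogen. The right-hand side of each is one neutral molecule with a ring of five atoms: C4, N5, N3, C8 and C9. That ring has two bonds that the left-hand side lacks, C4-C9 and N3-C8. No link between two atoms is lost. C4-N5 drops to a single bond, C9-C8 drops to a double bond, and the formal charges on N5 and N3 are gone.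

The one group that differs sits on C9. In the ethoxy member it is an ethoxy group, joined to C9 through its oxygen; in the isopropyl member it is an isopropyl group, joined through its central carbon. C9 is an atom whose bonds change, and the group stands directly on it on both sides: on an alkyne carbon on the left, and on the ring carbon bonded to C4 and C8 on the right.

The four numbers rest on the structures optimised at B3LYP-D3(BJ)/def2-SVP, on which the harmonic frequencies are computed at the same level; one definition serves both members: right-hand side less left-hand side, taken between the separate, relaxed molecules of the two sides; neither the level nor the medium changes: each number is a reaction energy at B3LYP-D3(BJ)/def2-SVP in the gas phase; which member has the lower, that is the more negative, reaction energy is said only for differences above 1.0 kcal/mol; each free energy is that of ideal gases at 1 atm and 298.15 K; two molecules end as one in both reactions: translation and rotation are given up for vibration, a loss of entropy that the free energy counts and the electronic energy does not.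

In electronic energy, -66.3 kcal/mol is computed as the reaction energy of the ethoxy member, -56.9 kcal/mol as that of the isopropyl member; the ethoxy member's reaction energy is the lower of the two, by 9.4 kcal/mol.

For the reaction energy in free energy the calculation returns -47.2 kcal/mol for the ethoxy member and -37.8 kcal/mol for the isopropyl member; the difference comes to 9.4 kcal/mol, and the lower value belongs to the ethoxy member.

Run the isopropyl member's reaction forwards and the ethoxy member's backwards, on paper: the energy of that exchange is the isopropyl member's reaction energy less the ethoxy member's.

From electronic energy to free energy, +19.1 kcal/mol is the shift of the ethoxy member's reaction energy and +19.1 kcal/mol that of the isopropyl member's: the difference stays at +9.4 kcal/mol, the same to the tenth.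

For this class the count runs over 329 pairs, which draw on 315 reactions: one reaction energy shifts by 17.5 kcal/mol and a pair's difference by 0.5 kcal/mol (median sizes); in eight pairs out of ten the difference changes by 1.3 kcal/mol at most; a lower member can be named in electronic energy in 261 pairs: in free energy the same member is lower in 231, the other in none, and the call is too close in 30; this pair was itself counted.

In the case of one more pair from this class, carry the difference in electronic energy over unchanged; eight times out of ten the difference in free energy lies within 1.3 kcal/mol of that; of the 261 ranked pairs the ranking survives in 231; one reaction energy alone shifts by 17.5 kcal/mol in the median, at least double the 0.5 kcal/mol of a difference; the accuracy of the harmonic treatment is not what these counts test.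

In this pair the difference is the same to the tenth at both settings, within the rule's 1.3 kcal/mol; the ranking is the same both times: the ethoxy member lies lower in electronic energy and in free energy.

How often such an estimate holds was counted on some computed cases of the class; for further cases it may hold less often.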